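`C[C:8](c1ccccc1)=[N+:3]=[N-:7].[CH:4]#[CH:9]>>C[C@:8]1(c2ccccc2)[N:3]=[N:7][CH:9]=[CH:4]1`

`CC[C:8](C)=[N+:3]=[N-:7].[CH:4]#[CH:9]>>CC[C@@:8]1(C)[N:3]=[N:7][CH:9]=[CH:4]1`

The two reactions drawn here belong to one class: read from left to right, each is a 1,3-dipolar cycloaddition of a diazo compound to an alkyne.

The phenyl member carries a phenyl ring on C8 where the ethyl member carries an ethyl group, and that is the single change between the two structures. Everything else in the drawings is shared. Each diazo compound also has a methyl group on C8, and its diazo unit runs C8, N3, N7, with N3 the middle nitrogen and N7 the end nitrogen. The partner in both reactions is ethyne, plain acetylene: two carbons, C4 and C9, joined by a triple bond, with one hydrogen on each. The bond changes are the same in both reactions. C8-C4 forms and N7-C9 forms, while C8-N3 drops to a single bond and C4-C9 drops to a double bond. C8 is an atom that gains a bond, so the changed group stands directly on a reacting atom. Each product is a five-membered ring of C8, N3, N7, C9 and C4, with the two nitrogens side by side and joined by a double bond. In that ring, C8 has four single bonds, two of them to the methyl group and the changed group.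

The numbers compared are barriers at B3LYP-D3(BJ)/def2-SVP in the gas phase; no lower barrier is named where the two lie within 1.0 kcal/mol; a barrier means, for both members, the height above the separated molecules; one set of geometries, from B3LYP-D3(BJ)/def2-SVP, serves both kinds of energy, and the harmonic frequencies come from there too; 298.15 K and 1 atm, ideal gas, are the conditions of the free energies; two freely moving molecules have become one body at the saddle point, which trades translation and rotation for vibration, and the free energy counts this trade where the electronic energy does not.

In electronic energy the calculation gives 11.6 kcal/mol for the phenyl member and 8.7 kcal/mol for the ethyl member; the ethyl member's is the lower by 2.9 kcal/mol.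

For the phenyl member the barrier in free energy is 22.8 kcal/mol, for the ethyl member it is 20.3 kcal/mol; between the two lies a gap of 2.5 kcal/mol, the ethyl member being the lower.

Between electronic energy and free energy the two barriers move by +11.2 kcal/mol (the phenyl member) and +11.6 kcal/mol (the ethyl member); taken as the ethyl member's barrier less the phenyl member's, the gap is -2.9 kcal/mol in electronic energy and -2.5 kcal/mol in free energy, a move of 0.4 kcal/mol.

With 327 pairs of 313 reactions of this class counted, a single barrier moves by a median of 12.8 kcal/mol, the gap of a pair by a median of 0.6 kcal/mol, signs left aside; eight of ten gaps stay within 1.1 kcal/mol; where the gap is called in electronic energy, in 226 pairs, the order holds in free energy in 196, turns in none and is too close to call in 30; this pair is one of those counted.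

Where a further pair of the class comes in, the gap in electronic energy carries over to free energy as it is, within 1.1 kcal/mol in eight cases of ten; a barrier by itself moves by 12.8 kcal/mol in the median, at least twice as far as a gap (0.6 kcal/mol); none of these numbers says how accurate the harmonic treatment is.

With 0.4 kcal/mol, the move of this pair's gap lies within the allowance of 1.1 kcal/mol; and the order stands: the lower barrier is the ethyl member's in electronic energy and in free energy.

How often such an estimate holds was counted on some computed cases of the class; for further cases it may hold less often.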